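Five atoms make up the ring in which the bonds change, and we put them on the board as `C[N-:4][N+:3]#[C:6]c1cc(F)cc(F)c1.C1C[C:2](=[O:7])C1>>C[N:4]1[N:3]=[C:6](c2cc(F)cc(F)c2)[O:7][C:2]12CCC2`. Going round that ring we meet C6, N3, N4, C2 and O7. Two bonds form, C6-O7 and N4-C2. In the same step O7-C2 drops to a single bond and N3-C6 drops to a double bond.

Now the one change. The reaction on the board carries a 3,5-difluorophenyl group on C6, and the other member carries a cyclopropyl group there, as in `C[N-:4][N+:3]#[C:6]C1CC1`. The ketone partner, `O=C1CCC1`, is the same in both. The group sits directly on an atom of the ring, and C6 gains a bond in this step. What does the swap do to the barrier? And what does it do to each new bond at the saddle point?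

Before we write any energy down, we agree that unless the sentence names something else, read every energy as electronic energy at ωB97M-V/def2-TZVP on geometries from B3LYP-D3(BJ)/def2-SVP in the gas phase and every barrier as measured from the separated molecules. With that settled, from the cyclopropyl member to the 3,5-difluorophenyl member the barrier in electronic energy above the separated molecules at ωB97M-V/def2-TZVP//B3LYP-D3(BJ)/def2-SVP in the gas phase goes up by 1.4 kcal/mol, from 2.9 kcal/mol to 4.3 kcal/mol.

Now we look at each saddle point. The group stands on C6. The bond to ask about next is C6-O7, the one that reaches C6 directly. What length does it have in each member? The optimised structures have C6-O7 measuring 2.12 Å at the transition state of the cyclopropyl member and C6-O7 measuring 2.09 Å at the transition state of the 3,5-difluorophenyl member.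

Across the ring stands N4-C2, which joins the methyl-bearing nitrogen to the ketone carbon. What do we find for this bond? N4-C2 at the transition state of the cyclopropyl member, 2.12 Å, is shorter than that bond at the transition state of the 3,5-difluorophenyl member, 2.17 Å.

Lengths are one measure and bond orders another, and we fix the second now: the bond orders are of Wiberg's kind, in the IAO basis, at B3LYP-D3(BJ)/def2-SVP. How much of their change have the two forming bonds made by the saddle point? The mean share of their change in bond order that the two forming bonds have made at the transition state of the cyclopropyl member, 29%, and that at the transition state of the 3,5-difluorophenyl member, 27%, are about the same. As for the place on the path, the transition state is early in both members. How evenly do the two bonds share the change? The synchronicity at the transition state of the cyclopropyl member, 0.77, is smaller than that at the transition state of the 3,5-difluorophenyl member, 0.86.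

And where does the step end, once C2 carries both the new ring and the old four-membered ring? The reaction energy in electronic energy between the separate, relaxed molecules of the two sides at ωB97M-V/def2-TZVP//B3LYP-D3(BJ)/def2-SVP in the gas phase for the cyclopropyl member, -57.5 kcal/mol, is higher than that for the 3,5-difluorophenyl member, -58.9 kcal/mol.

One more look at the barrier, at the level that gave us the geometries. The barrier in electronic energy above the separated molecules at B3LYP-D3(BJ)/def2-SVP in the gas phase for the cyclopropyl member, 0.5 kcal/mol, and that for the 3,5-difluorophenyl member, 0.7 kcal/mol, are about the same.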